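`C[C:7](=[O:8])[N:1](c1ccc(C(F)(F)F)cc1)[SiH3:3]`

Let me start at the nitrogen, N1. It carries three groups: the silyl group through Si3, an acetyl group through its carbonyl carbon C7, and a benzene ring with a trifluoromethyl group para to the nitrogen. C7 holds a methyl group and is double-bonded to the oxygen O8. The chain runs Si3, N1, C7, O8, so the silicon stands three bonds away from that oxygen.

Here is the step as drawn: `C[C:7](=[O:8])[N:1](c1ccc(C(F)(F)F)cc1)[SiH3:3]>>C/[C:7]([O:8][SiH3:3])=[N:1]\c1ccc(C(F)(F)F)cc1`.

The step drawn here, read from left to right, is a 1,3-shift of a silyl group from nitrogen to oxygen.

I read the changes off the drawing. Si3-O8 forms and Si3-N1 breaks. N1-C7 rises to a double bond and C7-O8 drops to a single bond.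

Now I fix where the geometries come from. The saddle point and the minima on both sides were optimised at B3LYP-D3(BJ)/def2-SVP in the gas phase. Two questions stand open. How high is the barrier at that level? And how far does the number differ when I keep these geometries and change the level?

Energies are given in electronic energy at B3LYP-D3(BJ)/def2-SVP in the gas phase, unless something else is named, and a barrier is counted from the reactant at its lowest located minimum.

I take the barrier at once. The calculation gives a barrier in electronic energy above the reactant at its lowest located minimum at B3LYP-D3(BJ)/def2-SVP in the gas phase that comes to 11.8 kcal/mol. Next I write down a reaction energy in electronic energy between the separate, relaxed molecules of the two sides at B3LYP-D3(BJ)/def2-SVP in the gas phase that comes to 1.7 kcal/mol.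

Now come the single points on those same geometries. I begin by holding the basis set and changing the functional. My first single point yields a barrier in electronic energy above the reactant at its lowest located minimum at PBE0-D3(BJ)/def2-SVP//B3LYP-D3(BJ)/def2-SVP in the gas phase that comes to 10.2 kcal/mol. Beside it I note a reaction energy in electronic energy between the separate, relaxed molecules of the two sides at PBE0-D3(BJ)/def2-SVP//B3LYP-D3(BJ)/def2-SVP in the gas phase that comes to 2.6 kcal/mol. Going from B3LYP-D3(BJ)/def2-SVP to PBE0-D3(BJ)/def2-SVP//B3LYP-D3(BJ)/def2-SVP, in electronic energy in the gas phase, lowers the barrier, counted from the reactant at its lowest located minimum, by 1.6 kcal/mol.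

I move on to another functional with the same basis set. This single point yields a barrier in electronic energy above the reactant at its lowest located minimum at ωB97X-D/def2-SVP//B3LYP-D3(BJ)/def2-SVP in the gas phase that comes to 12.3 kcal/mol. Beside it I note a reaction energy in electronic energy between the separate, relaxed molecules of the two sides at ωB97X-D/def2-SVP//B3LYP-D3(BJ)/def2-SVP in the gas phase that comes to 3.2 kcal/mol. Going from B3LYP-D3(BJ)/def2-SVP to ωB97X-D/def2-SVP//B3LYP-D3(BJ)/def2-SVP, in electronic energy in the gas phase, moves the barrier, counted from the reactant at its lowest located minimum, by 0.5 kcal/mol, which counts as about the same.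

Now I return to the functional of the geometries and change the basis set. Here I get a barrier in electronic energy above the reactant at its lowest located minimum at B3LYP-D3(BJ)/def2-TZVP//B3LYP-D3(BJ)/def2-SVP in the gas phase that comes to 11.2 kcal/mol. For the two sides I get a reaction energy in electronic energy between the separate, relaxed molecules of the two sides at B3LYP-D3(BJ)/def2-TZVP//B3LYP-D3(BJ)/def2-SVP in the gas phase that comes to 0.0 kcal/mol. Going from B3LYP-D3(BJ)/def2-SVP to B3LYP-D3(BJ)/def2-TZVP//B3LYP-D3(BJ)/def2-SVP, in electronic energy in the gas phase, moves the barrier, counted from the reactant at its lowest located minimum, by 0.6 kcal/mol, which counts as about the same.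

One level remains on my list: B3LYP/6-31G(d). I write down a barrier in electronic energy above the reactant at its lowest located minimum at B3LYP/6-31G(d)//B3LYP-D3(BJ)/def2-SVP in the gas phase that comes to 9.6 kcal/mol. With it goes a reaction energy in electronic energy between the separate, relaxed molecules of the two sides at B3LYP/6-31G(d)//B3LYP-D3(BJ)/def2-SVP in the gas phase that comes to -1.1 kcal/mol. Going from B3LYP-D3(BJ)/def2-SVP to B3LYP/6-31G(d)//B3LYP-D3(BJ)/def2-SVP, in electronic energy in the gas phase, lowers the barrier, counted from the reactant at its lowest located minimum, by 2.2 kcal/mol.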